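`C[C:8](O)=[O:9].C[CH2:7][CH2:5][NH2:3]`

Look at the ring of six atoms in which the bonds change at the saddle point: C7, C8, O9, H3, N3 and C5. The reaction as drawn is `C[C:8](O)=[O:9].C[CH2:7][CH2:5][NH2:3]>>[NH:3]=[CH2:5].C[C:8](O)([OH:9])[CH2:7]C`. The bonds that change in this step: a carbon-carbon bond forms, a hydrogen-oxygen bond forms, a carbon-carbon bond breaks, a hydrogen-nitrogen bond breaks, a carbon-nitrogen single bond becomes a double bond and a carbon-oxygen double bond becomes a single bond; the members of its class, steps that start from two molecules, drawn from a public data set and recomputed here, share this pattern. The class takes in which changing bonds share an atom and leaves out all else in a structure; in size the members go up to 10 non-hydrogen atoms.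

What do you have on the left? One molecule is acetic acid, in which C8 carries a methyl group, a hydroxyl group and the doubly bonded O9. The other is propylamine, a chain of three carbons that ends in an amino group. In that chain, N3 carries H3 and one further hydrogen and is bonded to C5. C5 is a methylene carbon bonded to C7, and C7, also a methylene carbon, carries the end methyl group.

Which bonds change, and between which atoms? On the amine, C5-C7 breaks, N3-H3 breaks and C5-N3 rises to a double bond. On the acid, C7-C8 forms, H3-O9 forms and C8-O9 drops to a single bond.

And what is new on the right? There are two molecules, methanimine and a diol. In methanimine, C5 bears two hydrogens and a double bond to N3, which bears one hydrogen. In the diol, C8 bears a methyl group, two hydroxyl groups, one of them O9 with the former H3, and an ethyl group attached through C7.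

One level throughout, B3LYP-D3(BJ)/def2-SVP, geometries and harmonic frequencies included; 298.15 K, ideal gases at 1 atm each; in this class two molecules meet at the saddle point; each barrier is taken from the separated molecules. To reach a free energy of activation the electronic barrier is corrected for zero-point energy, for thermal enthalpy and, through minus the temperature times its change, for entropy. This step's barrier is 73.3 kcal/mol in electronic energy and 83.4 kcal/mol in free energy: a correction of +10.1 kcal/mol. +13.0 kcal/mol is the entropy term by itself: where two molecules moved and turned freely, one unit does so at the saddle point, and the rest has become vibration. 92 of this class's steps give a median correction of +11.3 kcal/mol; their middle four fifths span +9.6 kcal/mol to +12.6 kcal/mol; the step told here lies inside that range. For a further step of the class: its electronic barrier plus 11.3 kcal/mol, margin 1.7 kcal/mol: enough in at least four of five counted steps. Checked on this step itself: 84.6 kcal/mol from the rule, 83.4 kcal/mol from the calculation, a distance of 1.2 kcal/mol, inside the margin. On the same geometries the more reliable ωB97M-V/def2-TZVP gives this step an electronic barrier of 83.2 kcal/mol.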